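`Cl[C:2]1=[CH:7][CH:1]=[CH:3]C1.N#C[CH:5]=[CH2:6]`

Question: what does replacing the chloro group on C2 of the diene by a cyano group do to the barrier of its exo addition to `C=CC#N`?

The chloro member is `Cl[C:2]1=[CH:7][CH:1]=[CH:3]C1.N#C[CH:5]=[CH2:6]>>N#C[C@H:5]1[C@H:3]2C[C@:2](Cl)([CH:7]=[CH:1]2)[CH2:6]1`, and the cyano member is `N#C[C:2]1=[CH:7][CH:1]=[CH:3]C1.N#C[CH:5]=[CH2:6]>>N#C[C@@:2]12C[C@@H:3]([CH:1]=[CH:7]1)[C@H:5](C#N)[CH2:6]2`. In both, the ring partner is a five-membered carbon ring holding two double bonds, and the other partner is an alkene with a cyano group on C5 and a methylene end at C6. C2-C6 forms and C3-C5 forms, and the reacting atoms form a ring of six atoms at the transition state. The varied group sits directly on C2, an atom that receives a new bond. C3 bears only hydrogen in both members.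

The forecaster reasoned that the alkene is electron-poor and that the barrier should go with how readily the diene donates. It thought that chlorine pulls density through the sigma frame but would return some through its lone pairs. The cyano group was thought to withdraw in both ways, and the forecaster expected this pairing of two poor partners to weaken the main interaction. The forecaster expected the chloro member to react with the lower barrier.

For the energies, barriers are counted from the separated molecules; unless something else is named they are given in electronic energy, in the gas phase, at ωB97M-V/def2-TZVP//B3LYP-D3(BJ)/def2-SVP. On the order of the two barriers, the blind forecast that the chloro member would have the lower barrier holds: the barrier in electronic energy above the separated molecules at ωB97M-V/def2-TZVP//B3LYP-D3(BJ)/def2-SVP in the gas phase for the chloro member, 14.5 kcal/mol, is lower than that for the cyano member, 16.3 kcal/mol. The blind forecast of 2.0 kcal/mol for the gap by which the chloro member would lie below the other, both barriers taken in electronic energy above the separated molecules at ωB97M-V/def2-TZVP//B3LYP-D3(BJ)/def2-SVP in the gas phase, came out 0.2 kcal/mol too large, which counts as a hit. From one member to the other, the barrier in electronic energy above the separated molecules at ωB97M-V/def2-TZVP//B3LYP-D3(BJ)/def2-SVP in the gas phase of the cyano member lies 1.8 kcal/mol above that of the chloro member.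

Now the two transition states, starting with the bonds at and opposite the varied position. Here by bond order is meant the Wiberg bond order in the IAO basis, at B3LYP-D3(BJ)/def2-SVP. For the forming bonds the calculation finds that the two members are about the same in the mean share of their change in bond order that the two forming bonds have made, the share of its change in bond order that C2-C6 has made and the share of its change in bond order that C3-C5 has made, all at the transition state. As to how evenly all six bonds change, the synchronicity at the transition state of the cyano member, 0.91, is larger than that at the transition state of the chloro member, 0.84. At the end of the step, the reaction energy in electronic energy between the separate, relaxed molecules of the two sides at ωB97M-V/def2-TZVP//B3LYP-D3(BJ)/def2-SVP in the gas phase for the cyano member, -28.1 kcal/mol, is higher than that for the chloro member, -32.6 kcal/mol. At the level of the geometries themselves, the barrier in electronic energy above the separated molecules at B3LYP-D3(BJ)/def2-SVP in the gas phase for the chloro member, 9.2 kcal/mol, is lower than that for the cyano member, 12.2 kcal/mol.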